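Student: How far does the barrier of a step like this one move between two kinds of calculation, and what should I allow for on the next step of its kind?

Tutor: Read the groups off the drawn reaction, `[H]/[N:3]=[C:9](/[CH:4]=[C:2](C)C)[NH:1]C>>C[C:2](C)([CH:4]=[C:9]=[NH:3])[NH:1]C`, and begin at the atoms that react. C9 is the central carbon of an amidine, bonded to N1, N3 and C4. N1 is the nitrogen of a methylamino group on C9, with a methyl group and one hydrogen of its own. N3 carries one hydrogen and is joined to C9 by a double bond. C4 carries one hydrogen and is joined to C2 by a double bond, and C2 carries two methyl groups. What is called its class here: steps of two public data sets, computed anew, whose bonds form, break and change in order between the same elements and in the same pattern as this one's.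

Both molecules are neutral as drawn, with a formal charge on no atom. Five labelled atoms take part: N1, C2, C4, C9 and N3. The methyl groups and the hydrogens stay on the atoms that carry them in the reactant. The step takes the methylamino group from one end of the chain C9, C4, C2 to the other. N1-C9 breaks, and N1-C2 forms in the same step. C2-C4 drops to a single bond. C9-C4 rises to a double bond. C9-N3 is drawn as a double bond in both structures. At the saddle point N1, C2, C4 and C9 form a ring of four atoms, and N3 stands outside it. The product, `C[NH:1][C:2](C)(C)[CH:4]=[C:9]=[NH:3]`, is a ketenimine with a new carbon-nitrogen bond at C2: C2 now bears the methylamino group, its two methyl groups and C4, and C9 bears two double bonds, one to C4 and one to N3.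

Electronic energies in the gas phase, barriers from the minimum at the reactant end of the path; both levels on geometries from B3LYP-D3(BJ)/def2-SVP. The barrier of this step: 60.9 kcal/mol at M06-2X/def2-TZVP; 59.5 kcal/mol at ωB97M-V/def2-TZVP; the move, -1.4 kcal/mol. In its class, 181 steps computed alike, the same change comes to -1.5 kcal/mol in the median and to between -2.2 kcal/mol and -0.9 kcal/mol in eight of ten: this step lies inside that span. The barrier at M06-2X/def2-TZVP with the class's median added came within 0.7 kcal/mol of the barrier at ωB97M-V/def2-TZVP in eight of ten or more of these steps: allow for as much on a next step of the class. For this step too the sum came within the allowance: 59.4 kcal/mol, 0.1 kcal/mol from its barrier at ωB97M-V/def2-TZVP; without the median added the miss is 1.4 kcal/mol; this step is itself among the 181 steps counted.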